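`[cH:10]1[cH:3][n:11][n:1][cH:5][n:9]1.CC/[CH:6]=[CH:8]/[N+](=O)[O-]>>CC[C@@H:6]1[C@@H:5]2[N:1]=[N:11][C@@H:3]([CH:10]=[N:9]2)[C@H:8]1[N+](=O)[O-]`

`[cH:10]1[cH:3][n:11][n:1][cH:5][n:9]1.O=[N+]([O-])/[CH:8]=[CH:6]/C(F)(F)F>>O=[N+]([O-])[C@H:8]1[C@H:3]2[CH:10]=[N:9][C@H:5]([N:1]=[N:11]2)[C@@H:6]1C(F)(F)F`

The pair shown is made of two reactions of a single class: each time, from left to right as drawn, a Diels-Alder reaction of an azine with an alkene or allene.

One group is swapped between these two: the ethyl member carries an ethyl group on C6, and the trifluoromethyl member carries a trifluoromethyl group on that atom. Each left-hand side holds two molecules. One of them is common to both reactions, a six-membered ring of three carbons and three nitrogens. Going round it, the atoms run C10, C3, N11, N1, C5, N9. The other molecule is an alkene with its double bond between C8 and C6, a nitro group on C8 and the swapped group on C6. Each right-hand side holds one molecule, a bridged cage in which C3 and C5 are linked by three two-atom bridges: N11 and N1, C10 and N9, C8 and C6. Two bonds form, C3-C8 and C5-C6, tying the alkene carbons to the ring carbons. C8-C6 drops to a single bond. N11-N1 and C10-N9 each rise to a double bond. C3-N11, N1-C5, C10-C3 and C5-N9 each drop to a single bond. No two atoms bonded on the left-hand side are parted on the right-hand side. The swapped group sits directly on an atom whose bonds change: C6 is an alkene carbon on the left-hand side, and on the right-hand side it is a bridge carbon bonded to C5 and C8.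

The four numbers rest on the structures optimised in the gas phase; only the medium changes; the reaction energies stay electronic and at B3LYP-D3(BJ)/def2-SVP; either member's reaction energy is a difference between the separate, relaxed molecules of the two sides: right-hand side less left-hand side; reaction energies are ranked with their signs, the more negative being the lower, and not ranked at 1.0 kcal/mol or less apart.

For the reaction energy in the gas phase the calculation returns -13.8 kcal/mol for the ethyl member and -18.1 kcal/mol for the trifluoromethyl member: the trifluoromethyl member is lower in reaction energy by 4.3 kcal/mol.

Taken in a conductor-like polarizable continuum model of acetonitrile, the reaction energy is -11.0 kcal/mol in the ethyl member's case and -15.8 kcal/mol in the trifluoromethyl member's: a difference of 4.8 kcal/mol, and the trifluoromethyl member lies lower.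

On paper, the trifluoromethyl member's reaction forwards and the ethyl member's backwards add up to an exchange, whose energy is the trifluoromethyl member's reaction energy less the ethyl member's.

From the gas phase to the conductor-like model of acetonitrile, +2.8 kcal/mol is the shift of the ethyl member's reaction energy and +2.3 kcal/mol that of the trifluoromethyl member's; the difference reads -4.3 kcal/mol in the gas phase and -4.8 kcal/mol in the conductor-like model of acetonitrile and so changes by 0.5 kcal/mol.

The count for this class covers 319 pairs built from 277 reactions: 0.7 kcal/mol is the median size of a difference's change, 1.5 kcal/mol that of a reaction energy's shift; in eight pairs out of ten the change is 1.3 kcal/mol or less; a lower member is named in the gas phase in 233 pairs; in the conductor-like model of acetonitrile that member stays lower in 207, gives way in none, and the call is too close in 26; this pair is one of the pairs counted for the class.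

For a pair of the class that was not counted, carry the difference in the gas phase over unchanged; eight times out of ten the difference in the conductor-like model of acetonitrile lies within 1.3 kcal/mol of that; the lower member stays the lower in 207 of 233 pairs that can be ranked; a difference changes by 0.7 kcal/mol in the median, a reaction energy on its own shifts by 1.5 kcal/mol: at least twice as much; the accuracy of the continuum model is not what these counts test.

For this pair the rule is off by 0.5 kcal/mol, a miss within the 1.3 kcal/mol that covers eight pairs in ten; the trifluoromethyl member stays the lower member, in the gas phase and in the conductor-like model of acetonitrile.

How often such an estimate holds was counted on some computed cases of the class; for further cases it may hold less often.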